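Two bonds have to break in `COC[C@@H]1C[C@@H:9]2[CH:6]=[C:2](C(=O)OC)[C@H:5]1[O:1][C:8]2=O>>COC[C@@H]1C[CH:9]=[CH:6][C:2](C(=O)OC)=[CH:5]1.O=[C:8]=[O:1]`: C9-C8, which parts the carbonyl carbon C8 from the ring carbon C9, and C5-O1, which parts the ester oxygen O1 from the ring carbon C5. No bond forms between atoms that were apart. The reactant is a cyclic ester. O1 and C8 make a two-atom link between C5 and C9, and C8 carries a second oxygen, doubly bonded to it. C5 and C9 are joined along a second path through C6 and C2, which share a double bond, and along a third path through two unlabelled ring carbons, a methylene next to C9 and a carbon bearing a methoxymethyl group next to C5. C2 carries a methyl ester group, and C5, C6 and C9 carry one hydrogen each. With the two bonds gone, C9-C6 rises to a double bond, C2-C5 rises to a double bond, and C6-C2 drops to a single bond. O1-C8 rises to a double bond, and C8 leaves with its two oxygens as carbon dioxide. The larger product is a six-membered carbon ring with two double bonds. C9 and C5 are now alkene carbons, each with one hydrogen. This reaction's class has a card (the numbers of one class's reactions, counted together), which rests on 57 reactions of our own computing; each is, as drawn, a retro-Diels-Alder loss of carbon dioxide from the bicyclic adduct of a 2-pyrone and an alkene; they all start from the adduct of 2-pyrone, methyl 2-pyrone-3-carboxylate or methyl 2-pyrone-5-carboxylate, and a monosubstituted alkene. The setting: electronic energy, ωB97M-V/def2-TZVP//B3LYP-D3(BJ)/def2-SVP, the gas phase; a barrier is measured from the minimum at the reactant end of the path. Eight of ten barriers of the card lie between 35.9 kcal/mol and 39.8 kcal/mol; the median is 38.5 kcal/mol. How far the median of the others carries as an estimate, the members show: left out in turn and given it, they are missed by 1.1 kcal/mol on the mean; for 81% of them it lies within two kcal/mol. Left out in its turn, this reaction is given 38.4 kcal/mol. For this reaction the calculation gives a barrier of 39.0 kcal/mol. Held against the range that eight in ten of the card's barriers fill, this barrier lies inside it. By 0.6 kcal/mol the estimate is too low: a miss smaller than the card's mean error, 1.1 kcal/mol. At the saddle point, in eight of ten of the card's reactions C9-C8 measures between 1.79 Å and 1.84 Å; the card's estimate is 1.83 Å, the calculated length 1.83 Å; in eight of ten of the card's reactions C5-O1 measures between 2.12 Å and 2.19 Å; the card's estimate is 2.14 Å, the calculated length 2.14 Å.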